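Read off first: the diene `CS/[CH:3]=[CH:2]/[C:9](C)=[CH2:8]` carries a methylthio group on its terminal carbon C3 and a methyl on the inner carbon C9, and its other terminal carbon, C8, is a bare methylene end. C2, the second inner carbon, carries hydrogen. The alkyne `C[C:1]#[C:5]C#N` has two different ends: a cyano group on C5 and a methyl on C1. So each end of the alkyne can go to either end of the diene, and that is the whole fork.

Path 1 is drawn as `CS/[CH:3]=[CH:2]/[C:9](C)=[CH2:8].C[C:1]#[C:5]C#N>>CS[C@H:3]1[CH:2]=[C:9](C)[CH2:8][C:1](C)=[C:5]1C#N`. Here C8-C1 forms and C3-C5 forms. The methylthio carbon C3 ends up bonded to the cyano-bearing C5, and the methylene C8 to the methyl-bearing C1. Path 2 is drawn as `CS/[CH:3]=[CH:2]/[C:9](C)=[CH2:8].C[C:1]#[C:5]C#N>>CS[C@@H:3]1[CH:2]=[C:9](C)[CH2:8][C:5](C#N)=[C:1]1C`. Here C8-C5 forms and C3-C1 forms, with C3 bonded to the methyl-bearing C1 and C8 to the cyano-bearing C5. The rest of the drawing is common to both products. C9-C2 rises to a double bond, C8-C9 drops to a single bond and C2-C3 drops to a single bond. C1-C5 is drawn triple in the alkyne and double in the product. Each product is a ring of six atoms, with the methylthio group still on C3.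

The forecaster reasoned that the sulfur lone pair would be the dominant donor on the diene. A donor on C3 should push the largest occupied-orbital coefficient to the remote terminus C8. The cyano group should pull the largest empty-orbital coefficient onto C1, the carbon beta to it. The best orbital match would then join C8 with C1 and C3 with C5. The forecaster mistakenly thought that the methyl on C9 would nudge the other way (in fact it too favours the larger coefficient on C8), but judged that an alkyl group would be a much weaker director than the sulfur group. The forecaster also reasoned that path 2 would bring the substituted C3 up against the methyl-bearing C1, while path 1 would bring it to C5 with its slim cyano group. The forecaster expected that path 1 would have the lower barrier, and it guessed a definite size for the gap.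

The level is ωB97M-V/def2-TZVP//B3LYP-D3(BJ)/def2-SVP in the gas phase, the energies are given in electronic energy and a barrier is counted from the separated molecules, unless something else is named. The blind forecast that path 1 would have the lower barrier holds: the barrier in electronic energy above the separated molecules at ωB97M-V/def2-TZVP//B3LYP-D3(BJ)/def2-SVP in the gas phase on path 1, 20.8 kcal/mol, is lower than that on path 2, 22.2 kcal/mol. On the size of the gap, the blind forecast of 2.5 kcal/mol for the gap by which path 1 would lie below the other, both barriers taken in electronic energy above the separated molecules at ωB97M-V/def2-TZVP//B3LYP-D3(BJ)/def2-SVP in the gas phase, came out 1.1 kcal/mol too large, which counts as a hit.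

Written as a single difference, the barrier in electronic energy above the separated molecules at ωB97M-V/def2-TZVP//B3LYP-D3(BJ)/def2-SVP in the gas phase of path 2 lies 1.4 kcal/mol above that of path 1. Path 1 is favoured over path 2, of the paths computed.

Next question: what separates the two transition states? The bond orders are of Wiberg's kind, in the IAO basis and the charges are IAO charges, at B3LYP-D3(BJ)/def2-SVP. Start with the forming bonds. Path 1 reaches its transition state with C8-C1 at 2.02 Å and C3-C5 at 2.76 Å at the transition state of path 1. C8-C1 is further along than C3-C5 at the transition state of path 1. Path 2 comes to C8-C5 at 2.19 Å and C3-C1 at 2.40 Å at the transition state of path 2. For the position along the path, the transition state is early in both paths.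

Now the alkyne carbons, each read on its own path. Path 1 has C1 with a charge of 0.03 e at the transition state of path 1 and C5 with a charge of -0.15 e. Path 2 has C1 with a charge of 0.01 e at the transition state of path 2 and C5 with a charge of -0.11 e. For the two diene ends, the two paths are about the same in the charge on C8 and the charge on C3, all at the transition state.

Then the products. The reaction energy in electronic energy between the separate, relaxed molecules of the two sides at ωB97M-V/def2-TZVP//B3LYP-D3(BJ)/def2-SVP in the gas phase on path 1, -64.9 kcal/mol, and that on path 2, -65.5 kcal/mol, are about the same.

One more pair of barriers goes into these notes. The barrier in electronic energy above the separated molecules at B3LYP-D3(BJ)/def2-SVP in the gas phase on path 1, 12.2 kcal/mol, is lower than that on path 2, 16.2 kcal/mol.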